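`CC(=O)O[C:4]1=[CH:7][S:8][C@H:1]1C`

Start with the bonds to be made and broken, S8-C1 among them, and read them off `CC(=O)O[C:4]1=[CH:7][S:8][C@H:1]1C>>CC(=O)O/[C:4]([CH:7]=[S:8])=[CH:1]\C`. As drawn, from left to right, this step is a four-electron ring opening of a 2H-thiete.

What do you have on the left? A four-membered ring of three carbons and one sulfur. And on the right? An open chain with a thioaldehyde at one end and an enol acetate next to it. Now take the bonds one by one. S8-C1 breaks, and the ring opens. C7-C4, the double bond of the ring, drops to a single bond. S8-C7 rises to a double bond, and this is the thioaldehyde group. C4-C1 rises to a double bond, and this is the alkene of the enol acetate. What sits at the reacting atoms? C4 carries the acetate oxygen and C7 a hydrogen. C1 carries a hydrogen and the methyl group, and on the left it is a stereocentre, drawn with one configuration. On the right C1 is an alkene carbon, and the double bond is drawn with the methyl group cis to the acetate oxygen.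

Each reaction energy is the difference between the reactant and the product, each at its lowest located minimum: what the product side has, less what the reactant side has; throughout this class one molecule becomes another; geometries, harmonic frequencies and energies are all computed at B3LYP-D3(BJ)/def2-SVP in the gas phase; each species counts as an ideal gas at 1 atm, 298.15 K. The correction of this step is -1.0 kcal/mol: its reaction energy is -9.4 kcal/mol in electronic energy and -10.4 kcal/mol in free energy. -0.9 kcal/mol is the entropy term by itself: with the count of molecules unchanged, translation carries over and rotation nearly so; beside the entropy term stands -0.1 kcal/mol of zero-point energy and thermal enthalpy. Class aside, over 14,077 computed steps in which one molecule becomes another, none larger than 26 non-hydrogen atoms, the middle one of the corrections is 0.0 kcal/mol; four in five stay between -1.7 kcal/mol and +2.8 kcal/mol; for any such step of a class not counted here the electronic reaction energy stands as the estimate; margin 2.8 kcal/mol. The 52 steps counted for this class have their median correction at -0.9 kcal/mol, and four in five of the corrections lie between -1.5 kcal/mol and -0.2 kcal/mol; this step lies inside that range. To estimate the reaction energy in free energy of a further step of this class, take 0.9 kcal/mol off its electronic reaction energy and allow 0.7 kcal/mol (how far that range reaches from its median); such a margin covers the correction alone and says nothing of how accurate either reaction energy is. On this step the coarser rule adds nothing: -9.4 kcal/mol against -10.4 kcal/mol computed, 1.0 kcal/mol apart, inside the coarser rule's margin of 2.8 kcal/mol. By the class's rule the estimate is -9.4 kcal/mol less 0.9 kcal/mol, or -10.3 kcal/mol: a gap of 0.1 kcal/mol to the computed -10.4 kcal/mol, inside that rule's margin of 0.7 kcal/mol; on this step the class's rule is the closer of the two.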